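I start with the ring in which the bonds change, and I read it off the reaction: `C=[C:8](C)[O:2]/[C:5](O)=[N:3]/O>>C=[C:8](C)[N:3](O)[C:5](O)=[O:2]`. On the left, C8 carries the methylene end and a methyl group and is bonded to O2. O2 is bonded to C5, which also holds a hydroxyl group and is double-bonded to N3. N3 holds a hydroxyl group of its own. C8, O2, C5 and N3 are the reacting atoms, and at the saddle point they form a ring of four atoms. C8-N3 forms. C8-O2 breaks. C5-O2 rises to a double bond. C5-N3 drops to a single bond. The carbon C8 moves from oxygen to nitrogen in one step.

Now the structures behind the energies. The saddle point and the minima on both sides were optimised at B3LYP-D3(BJ)/def2-SVP. Every other level here is a single point on those geometries. I have three things to settle. How high is the barrier at the geometry's own level? What do the other two levels give on those structures? How far does each stand from the geometry's own level?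

Barriers are counted from the minimum at the reactant end of the path; unless something else is named they are given in electronic energy, in the gas phase, at B3LYP-D3(BJ)/def2-SVP. I begin with the geometry's own level, and the calculation gives a 44.6 kcal/mol barrier in electronic energy above the minimum at the reactant end of the path at B3LYP-D3(BJ)/def2-SVP in the gas phase. Next comes a 45.2 kcal/mol barrier in electronic energy above the minimum at the reactant end of the path at B3LYP/def2-SVP//B3LYP-D3(BJ)/def2-SVP in the gas phase. The last level changes both functional and basis set, and there I find a 49.4 kcal/mol barrier in electronic energy above the minimum at the reactant end of the path at M06-2X/def2-TZVP//B3LYP-D3(BJ)/def2-SVP in the gas phase.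

Now the reaction energies, in the same order. The geometry's own level has a reaction energy of -23.8 kcal/mol in electronic energy between the minima at the two ends of the path at B3LYP-D3(BJ)/def2-SVP in the gas phase. Next comes a reaction energy of -22.9 kcal/mol in electronic energy between the minima at the two ends of the path at B3LYP/def2-SVP//B3LYP-D3(BJ)/def2-SVP in the gas phase. The last level has a reaction energy of -20.2 kcal/mol in electronic energy between the minima at the two ends of the path at M06-2X/def2-TZVP//B3LYP-D3(BJ)/def2-SVP in the gas phase.

That leaves the third question, and I keep the same order. Set against B3LYP-D3(BJ)/def2-SVP, B3LYP/def2-SVP//B3LYP-D3(BJ)/def2-SVP moves the barrier, counted from the minimum at the reactant end of the path, by 0.6 kcal/mol, which counts as about the same, both in electronic energy in the gas phase. Set against B3LYP-D3(BJ)/def2-SVP, M06-2X/def2-TZVP//B3LYP-D3(BJ)/def2-SVP raises the barrier, counted from the minimum at the reactant end of the path, by 4.8 kcal/mol, both in electronic energy in the gas phase.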